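Exam question: for the step below, what barrier does each level of theory give, and how far does each differ from the level at which the structures were optimised?

The step as drawn is `CCOc1cccc([C:9]#[N+:3][S-:2])c1.C[CH:1]=[CH2:6]>>CCOc1cccc([C:9]2=[N:3][S:2][CH2:6][C@@H:1]2C)c1`. On the left, C9 carries an aryl ring with an ethoxy group at its meta position. C9 is triple-bonded to N3, which bears a formal positive charge, and N3 is joined to S2, which bears a formal negative charge. The other molecule has a methyl group on C1, and C6 is its methylene end. In the product, the five-membered ring holds C9, N3, S2, C6 and C1, with the aryl ring on C9 and the methyl group on C1. Two bonds form, C9-C1 and S2-C6, and C1-C6 drops to a single bond. C9-N3 is drawn triple on the left and double on the right.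

The step drawn here, read from left to right, is a 1,3-dipolar cycloaddition of a nitrile sulfide to an alkene.

The saddle point and the minima on both sides were optimised at B3LYP-D3(BJ)/def2-SVP, and every other level here is a single point on those structures. Two questions are open: what does each other level do to the barrier, and what barrier does each give? Barriers are counted from the separated molecules; unless something else is named they are given in electronic energy, in the gas phase, at B3LYP-D3(BJ)/def2-SVP.

The opening comparison is with the level that differs from the geometry's own in its basis set alone. In electronic energy in the gas phase, the change from B3LYP-D3(BJ)/def2-SVP to B3LYP-D3(BJ)/6-31G(d)//B3LYP-D3(BJ)/def2-SVP moves the barrier, counted from the separated molecules, by 0.3 kcal/mol, which counts as about the same. Next comes a level with another functional and another basis set. In electronic energy in the gas phase, the change from B3LYP-D3(BJ)/def2-SVP to PBE0-D3(BJ)/def2-TZVP//B3LYP-D3(BJ)/def2-SVP raises the barrier, counted from the separated molecules, by 1.4 kcal/mol. The remaining two levels share one basis set. In electronic energy in the gas phase, the change from B3LYP-D3(BJ)/def2-SVP to M06-2X/6-311+G(d,p)//B3LYP-D3(BJ)/def2-SVP raises the barrier, counted from the separated molecules, by 4.7 kcal/mol. The other of the pair completes the series. In electronic energy in the gas phase, the change from B3LYP-D3(BJ)/def2-SVP to ωB97X-D/6-311+G(d,p)//B3LYP-D3(BJ)/def2-SVP raises the barrier, counted from the separated molecules, by 5.1 kcal/mol.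

What are the barriers themselves? The step has a 7.2 kcal/mol barrier in electronic energy above the separated molecules at B3LYP-D3(BJ)/def2-SVP in the gas phase. Among the single points, the first gives a 6.9 kcal/mol barrier in electronic energy above the separated molecules at B3LYP-D3(BJ)/6-31G(d)//B3LYP-D3(BJ)/def2-SVP in the gas phase. The second gives an 8.5 kcal/mol barrier in electronic energy above the separated molecules at PBE0-D3(BJ)/def2-TZVP//B3LYP-D3(BJ)/def2-SVP in the gas phase. The third gives an 11.9 kcal/mol barrier in electronic energy above the separated molecules at M06-2X/6-311+G(d,p)//B3LYP-D3(BJ)/def2-SVP in the gas phase. The fourth gives a 12.3 kcal/mol barrier in electronic energy above the separated molecules at ωB97X-D/6-311+G(d,p)//B3LYP-D3(BJ)/def2-SVP in the gas phase.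

What separates the two sides of the step in energy? The calculation assigns the step a reaction energy of -43.2 kcal/mol in electronic energy between the separate, relaxed molecules of the two sides at B3LYP-D3(BJ)/def2-SVP in the gas phase. In the same order of single points, the first gives a reaction energy of -44.5 kcal/mol in electronic energy between the separate, relaxed molecules of the two sides at B3LYP-D3(BJ)/6-31G(d)//B3LYP-D3(BJ)/def2-SVP in the gas phase. The second gives a reaction energy of -50.7 kcal/mol in electronic energy between the separate, relaxed molecules of the two sides at PBE0-D3(BJ)/def2-TZVP//B3LYP-D3(BJ)/def2-SVP in the gas phase. The third gives a reaction energy of -46.9 kcal/mol in electronic energy between the separate, relaxed molecules of the two sides at M06-2X/6-311+G(d,p)//B3LYP-D3(BJ)/def2-SVP in the gas phase. The fourth gives a reaction energy of -48.3 kcal/mol in electronic energy between the separate, relaxed molecules of the two sides at ωB97X-D/6-311+G(d,p)//B3LYP-D3(BJ)/def2-SVP in the gas phase.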